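In `FC(F)[C:4]#[N+:1][S-:2].C[C:8]1=[CH:7]CCC1=O>>C[C@:8]12C(=O)CC[C@H:7]1[S:2][N:1]=[C:4]2C(F)F` the bonds to make are C4-C8 and S2-C7. The step drawn here, read from left to right, is a 1,3-dipolar cycloaddition of a nitrile sulfide to an alkene.

The nitrile sulfide is a chain of C4, N1 and S2. C4 carries a difluoromethyl group and is triple-bonded to N1, which bears the formal positive charge, while S2 at the other end bears the formal negative charge. The alkene is a methyl-substituted cyclopentenone, a five-membered carbon ring with a ketone, and its double bond joins C8 and C7. C8 carries the methyl group and is bonded directly to the carbonyl carbon; C7 carries one hydrogen and is bonded to a ring methylene.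

The product is a single bicyclic molecule with no formal charges. C4-C8 joins the nitrile carbon to the methyl-bearing carbon, and S2-C7 joins sulfur to the hydrogen-bearing carbon. That closes a new five-membered ring of C8, C7, S2, N1 and C4, fused to the carbocycle along C8-C7. No bond is cut outright: C4-N1 is triple in the reactant and double in the product, and C8-C7 drops to a single bond. C8 ends up with four carbon neighbours: the methyl carbon, the carbonyl carbon, C7 and C4.

A reaction energy is the difference between the separate, relaxed molecules of the two sides; electronic energies in the gas phase are used throughout; only the level of the energy changes: the geometries are those of B3LYP-D3(BJ)/def2-SVP. At B3LYP/def2-SVP this step's reaction energy is -34.5 kcal/mol; at B3LYP-D3(BJ)/def2-SVP it is -45.5 kcal/mol; that is a shift of -11.0 kcal/mol. For this class (792 counted steps), the median shift is -10.1 kcal/mol, with eight of ten between -11.9 kcal/mol and -8.1 kcal/mol; among those counted, this step lies inside that span. As to a further step of the class, its reaction energy at B3LYP/def2-SVP less 10.1 kcal/mol stands for the one at B3LYP-D3(BJ)/def2-SVP; the margin is 2.0 kcal/mol, that span's farthest reach from its median; the margin tells how well the one level can stand in for the other in this class, not how accurate either is. For this step the rule yields -34.5 kcal/mol less 10.1 kcal/mol, that is -44.6 kcal/mol; the value computed at B3LYP-D3(BJ)/def2-SVP is -45.5 kcal/mol; the difference, 0.9 kcal/mol, is inside the margin. B3LYP-D3(BJ)/def2-SVP puts this step's reaction energy too high: on the same geometries ωB97M-V/def2-TZVP gives -52.5 kcal/mol.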